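On seeing `C[C:9]#[C:3][C@H:4]1C[NH:1]1` beside `C[C:9]1=[C:3]=[CH:4]C[NH:1]1`, the forecaster thought of an amino group shifting across a triple bond. The drawn structures say what has to happen. In the reactant N1 sits in a three-membered ring with C4, and C4 carries the alkyne carbon C3, which is joined to the methyl-bearing C9. In the product N1 is bonded to C9, and the ring has five members with C9, C3 and C4 in a cumulated row. C4-N1 breaks and C9-N1 forms.

How high would the climb be? The forecaster reasoned that opening the small ring should help the reaction forward. It reasoned also that the bent cumulated unit in the five-membered ring should cost about as much again. The methyl group on C9 was thought to ease the shift slightly. The forecaster judged that this help could make up for bending a linear alkyne only in part. A shift of this kind, the forecaster argued, should have a high barrier, and the reaction itself should be close to thermoneutral or somewhat costly.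

Where would the nitrogen stand at the saddle point? The forecaster pictured N1 roughly midway between C4 and C9. Both partial bonds should be long, it reasoned, because the nitrogen would have to swing across the bending carbon chain. The forming contact was expected to be a little the longer of the two.

What would the transition state look like on the way from one end to the other? The forecaster concluded that it should be central, since the shift was thought to be symmetric in nature and near thermoneutral.

Now the geometry of the optimised saddle point, in which the reacting atoms N1, C4, C3 and C9 form a ring of four. The bond to be made comes up for inspection here. In the product the calculation has a C9-N1 distance of 1.34 Å at the product end of the path. On the way there, the saddle point shows a C9-N1 distance of 2.14 Å at the transition state. On this contact, the forecast of 2.12 Å for C9-N1 is 0.02 Å shorter than the calculated value and counts as a hit.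

The bond to be given up starts from a C4-N1 distance of 1.48 Å at the reactant end of the path. The optimised saddle point has a C4-N1 distance of 2.03 Å at the transition state. The forecast of 2.02 Å for C4-N1 is 0.01 Å shorter than the calculated value and counts as a hit.

How far have the two bonds come? A word on the measures is needed here: charges are IAO charges and bond orders are Wiberg bond orders in the IAO basis, at B3LYP-D3(BJ)/def2-SVP. The computed structure carries a C9-N1 bond order of 0.34 at the transition state and a C4-N1 bond order of 0.30. In terms of progress, C9-N1 stands at 21% of its change in bond order, and C4-N1 stands at 79% of its change in bond order. For the pair, the two forming and breaking bonds have made 50% of their change in bond order on average. As to the place of the saddle point on the path, the blind forecast that the transition state would be central holds: this is a central transition state.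

The carbon chain between the two ends of the shift takes part as well. At the same point the calculation finds a C9-C3 bond order of 1.97 at the transition state and a C3-C4 bond order of 1.21.

What do the charges do on the way up? Nitrogen carries -0.40 e on N1 at the reactant end of the path and -0.52 e on N1 at the transition state. The carbon it is leaving has -0.04 e on C4 at the reactant end of the path and 0.10 e on C4 at the transition state. The carbon it is approaching has -0.04 e on C9 at the reactant end of the path and 0.08 e on C9 at the transition state.

What remains is the energy. The convention comes in one sentence: energies are given in electronic energy at M06-2X/def2-TZVP//B3LYP-D3(BJ)/def2-SVP in the gas phase, unless something else is named, and a barrier is counted from the minimum at the reactant end of the path. Between the two ends of the path the calculation yields a reaction energy of 9.1 kcal/mol in electronic energy between the minima at the two ends of the path at M06-2X/def2-TZVP//B3LYP-D3(BJ)/def2-SVP in the gas phase.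

How high is the saddle point? Two other functionals were applied to the same geometries. One of them gives a 78.4 kcal/mol barrier in electronic energy above the minimum at the reactant end of the path at B3LYP-D3(BJ)/def2-SVP in the gas phase. Another gives a 79.3 kcal/mol barrier in electronic energy above the minimum at the reactant end of the path at ωB97M-V/def2-TZVP//B3LYP-D3(BJ)/def2-SVP in the gas phase. The value to be set against the estimate is an 83.2 kcal/mol barrier in electronic energy above the minimum at the reactant end of the path at M06-2X/def2-TZVP//B3LYP-D3(BJ)/def2-SVP in the gas phase. For this height, the blind forecast of 40.0 kcal/mol for the barrier in electronic energy above the minimum at the reactant end of the path at M06-2X/def2-TZVP//B3LYP-D3(BJ)/def2-SVP in the gas phase lies 43.2 kcal/mol under the calculated value.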